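Notes to self on the ring splitting of `NN1C(=O)CC1=O`. What the forecaster could see: the drawn structures, the list of bonds that change, the level and the medium. What it had no access to: any number of the calculation.

The structures first. The full step is `N[N:5]1[C:7](=O)[CH2:1][C:6]1=O>>O=[C:7]=[CH2:1].N[N:5]=[C:6]=O`. The reactant is a ring of four atoms: N5, C7, C1 and C6. N5 carries an amino group, C7 and C6 each carry a carbonyl oxygen, and C1 is a methylene. Two opposite ring bonds go: C1-C6 breaks and N5-C7 breaks. What remains are two fragments, `[CH2:1]=[C:7]=O` from C7 and C1, and `N[N:5]=[C:6]=O` from N5 and C6. The other two ring bonds stay: C1-C7 rises to a double bond, and N5-C6 rises to a double bond. Nothing new is joined.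

Now the forecast. The forecaster reasoned that the two breaking bonds are of unlike character and should give way unevenly. It thought of the bond from N5 to C7 as an amide-type bond, which it expected to be held by the nitrogen lone pair. The bond from the methylene to C6 was thought to be an ordinary one. The forecaster argued that stretching it would put negative charge on C1 next to the C7 carbonyl, while the nitrogen lone pair would support C6. It therefore expected a transition state with the carbon-carbon bond stretched a good way and the nitrogen-carbon bond only somewhat stretched. On the barrier, the forecaster reasoned that opening a small ring should help, but that two strong bonds would have to be given up with scant compensation until the cumulated double bonds are complete. On the position, the forecaster judged that one bond would be largely gone and the other only starting, so it guessed a central transition state.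

Now the calculation, geometry before energy. The reacting atoms form a ring of four atoms at the saddle point, and the path has a single stage. The starting geometry has C1-C6 at 1.55 Å at the reactant end of the path and N5-C7 at 1.41 Å. The saddle point shows C1-C6 at 2.58 Å and N5-C7 at 1.63 Å at the transition state. A convention before going on: the bond orders are of Wiberg's kind, in the IAO basis and the charges are IAO charges, at B3LYP-D3(BJ)/def2-SVP. The calculation gives C1-C6 with a bond order of 0.16 at the transition state and N5-C7 with a bond order of 0.63. The two bonds that stay are found as C1-C7 with a bond order of 1.47 and N5-C6 with a bond order of 1.54. On progress, C1-C6 has covered 82% of the way to its product bond order, whereas N5-C7 has covered 41% of the way to its product bond order. As an average, the two breaking bonds have made 62% of their change in bond order on average. On the sequence, along the path C1-C6 changes before N5-C7.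

The charges speak to the polarization question. On the methylene carbon the calculation gives -0.36 e on C1 at the reactant end of the path and -0.51 e on C1 at the transition state. On the carbon it parts from, the calculation gives 0.44 e on C6 at the reactant end of the path and 0.56 e on C6 at the transition state.

Energies next, with the convention stated once: unless something else is named, an energy here is an electronic energy at M06-2X/def2-TZVP on geometries from B3LYP-D3(BJ)/def2-SVP in the gas phase, and a barrier is counted from the minimum at the reactant end of the path. The calculation gives a barrier of 53.7 kcal/mol in electronic energy above the minimum at the reactant end of the path at M06-2X/def2-TZVP//B3LYP-D3(BJ)/def2-SVP in the gas phase. Checking how the methods compare, the same saddle point gives a barrier in electronic energy above the minimum at the reactant end of the path in the gas phase of 51.6 kcal/mol at B3LYP-D3(BJ)/def2-SVP, 54.9 kcal/mol at ωB97M-V/def2-TZVP and 53.7 kcal/mol at M06-2X/def2-TZVP. For the whole step the calculation gives a reaction energy of 32.6 kcal/mol in electronic energy between the minima at the two ends of the path at M06-2X/def2-TZVP//B3LYP-D3(BJ)/def2-SVP in the gas phase.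

Verdicts, item by item. On the carbon-carbon distance: the blind forecast of 2.15 Å for C1-C6 at the transition state came out 0.43 Å too short. On the nitrogen-carbon distance: the forecast of 1.75 Å for N5-C7 came out 0.12 Å too long, which counts as a hit. On the height of the saddle point: the blind forecast of 37.0 kcal/mol for the barrier in electronic energy above the minimum at the reactant end of the path at M06-2X/def2-TZVP//B3LYP-D3(BJ)/def2-SVP in the gas phase came out 16.7 kcal/mol too low. On where the saddle point lies along the path: the blind forecast that the transition state would be central does not hold: this is a late transition state.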